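`CC[C:1](=[O:4])/[CH:2]=[C:7](/C)[O:3][C:9](=O)c1ccccn1>>CC/[C:1]([O:4][C:9](=O)c1ccccn1)=[CH:2]/[C:7](C)=[O:3]`

`CC[C:1](=[O:4])/[CH:2]=[C:7](/C)[O:3][C:9](=O)CC#N>>CC/[C:1]([O:4][C:9](=O)CC#N)=[CH:2]/[C:7](C)=[O:3]`

Read from left to right, both reactions drawn here are of one class: each is a 1,5-shift of an acyl group between the two oxygens of an enol ester of a 1,3-dicarbonyl compound.

What stays the same in both reactions is the chain that carries the shift. In each reactant an ethyl group stands on C1, and C1 bears O4 as a ketone oxygen. C1 is joined to C2, the carbon of the chain that bears a hydrogen, and C2 is double-bonded to C7. C7 carries a methyl group and O3, the oxygen that links the chain to the acyl carbon C9. C9 also holds a carbonyl oxygen of its own, and this oxygen stays a carbonyl oxygen throughout.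

In both reactions O4-C9 forms and O3-C9 breaks. C1-C2 rises to a double bond, and so does C7-O3. O4-C1 drops to a single bond, and so does C2-C7.

The one group that is changed stands directly on C9, an atom that gains one bond and loses another. In the 2-pyridyl member, C9 is bonded to a carbon of a pyridine ring, the ring carbon next to the nitrogen. In the cyanomethyl member, C9 is bonded to a methylene carbon that carries a cyano group.

Each product is an isomer of its reactant and is again an enol ester. O4 is now the ester oxygen, C1 bears the ethyl group and is double-bonded to C2, and C7 with its methyl group and O3 forms a ketone.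

All barriers here are electronic energies in the gas phase; gaps of 1.0 kcal/mol or less are left uncalled; the energies at both levels rest on the geometries optimised at B3LYP-D3(BJ)/def2-SVP; both members' barriers are counted from the reactant at its lowest located minimum. For the 2-pyridyl member the barrier at B3LYP-D3(BJ)/def2-SVP is 13.9 kcal/mol, for the cyanomethyl member it is 10.7 kcal/mol; between the two lies a gap of 3.2 kcal/mol, the cyanomethyl member being the lower. The 2-pyridyl member comes to a barrier of 13.8 kcal/mol at B3LYP-D3(BJ)/def2-TZVP, the cyanomethyl member to one of 10.8 kcal/mol: the cyanomethyl member has the lower one, by 3.0 kcal/mol. The change from B3LYP-D3(BJ)/def2-SVP to B3LYP-D3(BJ)/def2-TZVP moves the 2-pyridyl member's barrier by -0.1 kcal/mol and the cyanomethyl member's by +0.1 kcal/mol; the gap, the cyanomethyl member's barrier less the 2-pyridyl member's, goes from -3.2 kcal/mol to -3.0 kcal/mol: a move of 0.2 kcal/mol. Over 311 counted pairs, made of 235 reactions of this class, by size, the median move is 0.3 kcal/mol for a barrier and 0.3 kcal/mol for a gap, and eight gaps of ten move by 0.7 kcal/mol or less; the order that is called at B3LYP-D3(BJ)/def2-SVP, in 175 pairs, stands at B3LYP-D3(BJ)/def2-TZVP in 144, is turned round in none and is too close to call in 31; this pair is among those counted. As for a further pair of this class, what the gap is at B3LYP-D3(BJ)/def2-SVP serves as the estimate at B3LYP-D3(BJ)/def2-TZVP, and 0.7 kcal/mol is what eight of ten keep within; the barriers themselves move no further in this class: 0.3 kcal/mol in the median against 0.3 kcal/mol; these numbers are on the change of level alone, not on how true either level is. Worked on this pair: a move of 0.2 kcal/mol, within the 0.7 kcal/mol that eight of ten keep; the pair's order holds: the cyanomethyl member has the lower barrier at B3LYP-D3(BJ)/def2-SVP and at B3LYP-D3(BJ)/def2-TZVP.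

How often such an estimate holds was counted on some computed cases of the class; for further cases it may hold less often.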